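`CCC/[C:1](C)=[S+:9]/[O-:5].c1coc([C:6]#[CH:2])n1`

The ring to watch has five atoms, C1, S9, O5, C2 and C6, and they come from two small molecules: `CCC/[C:1](C)=[S+:9]/[O-:5].c1coc([C:6]#[CH:2])n1>>CCC[C@@:1]1(C)[S:9][O:5][CH:2]=[C:6]1c1ncco1`. As drawn, from left to right, this step is a 1,3-dipolar cycloaddition of a sulfine (a thiocarbonyl oxide) to an alkyne. Reading the drawing, C1 carries a methyl group and a propyl chain and is double-bonded to S9, and S9 holds O5, with a positive charge on sulfur and a negative one on oxygen. On the other partner, C6 and C2 are the two ends of the triple bond: C2 keeps its hydrogen, and C6 carries the five-membered ring with oxygen and nitrogen in it. Two bonds form, C1-C6 and O5-C2. C1-S9 drops to a single bond, and C6-C2 drops to a double bond. The product `CCC[C@@]1(C)SOC=C1c1ncco1` has a new five-membered ring, with sulfur and oxygen next to each other in it.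

Before I plan anything around this step, I have three questions. How high is the pass to that ring? From which point is the height counted? Does the figure stay the same when the method changes?

Throughout, energies are given in electronic energy at ωB97M-V/def2-TZVP//B3LYP-D3(BJ)/def2-SVP in the gas phase, unless something else is named, and a barrier is counted from the separated molecules. For this saddle point the calculation finds a barrier in electronic energy above the separated molecules at ωB97M-V/def2-TZVP//B3LYP-D3(BJ)/def2-SVP in the gas phase that comes to 19.7 kcal/mol. That count starts with the two molecules apart. The path offers a second place to start. The same saddle point then carries a barrier in electronic energy above the complex of the two partners at ωB97M-V/def2-TZVP//B3LYP-D3(BJ)/def2-SVP in the gas phase that comes to 26.2 kcal/mol. The gap between the two starting points can also be read at the level of the geometries. Here, counted from the complex of the two partners the barrier in electronic energy at B3LYP-D3(BJ)/def2-SVP in the gas phase is 10.0 kcal/mol higher than counted from the separated molecules. Keep basis-set superposition in mind: with a double-zeta basis, partners that sit close use each other's basis functions, so the complex and the saddle point both come out a few kcal/mol too low relative to the separated molecules.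

Now keep the structures and change the method. Side by side, on the geometries optimised at B3LYP-D3(BJ)/def2-SVP, the saddle point's and those of the minima on both sides, the barrier in electronic energy above the separated molecules in the gas phase comes to 8.7 kcal/mol at B3LYP-D3(BJ)/def2-SVP, 18.5 kcal/mol at B3LYP-D3(BJ)/def2-TZVP, 20.2 kcal/mol at M06-2X/def2-TZVP, 22.9 kcal/mol at ωB97X-D/def2-TZVP and 19.7 kcal/mol at ωB97M-V/def2-TZVP. Three of those methods can be held against the geometry's own level. For the first of them, set against B3LYP-D3(BJ)/def2-SVP, B3LYP-D3(BJ)/def2-TZVP//B3LYP-D3(BJ)/def2-SVP raises the barrier, counted from the separated molecules, by 9.9 kcal/mol, both in electronic energy in the gas phase. For the second, set against B3LYP-D3(BJ)/def2-SVP, M06-2X/def2-TZVP//B3LYP-D3(BJ)/def2-SVP raises the barrier, counted from the separated molecules, by 11.5 kcal/mol, both in electronic energy in the gas phase. For the third, set against B3LYP-D3(BJ)/def2-SVP, ωB97X-D/def2-TZVP//B3LYP-D3(BJ)/def2-SVP raises the barrier, counted from the separated molecules, by 14.3 kcal/mol, both in electronic energy in the gas phase.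

That leaves the question of where the step leads. The path ends with a -47.0 kcal/mol reaction energy in electronic energy between the minima at the two ends of the path at ωB97M-V/def2-TZVP//B3LYP-D3(BJ)/def2-SVP in the gas phase. The same path carries a -55.9 kcal/mol reaction energy in electronic energy between the minima at the two ends of the path at B3LYP-D3(BJ)/def2-SVP in the gas phase.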